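Take the bonds that have to go in `O=[N+]([O-])c1ccc([C:5]2=[CH:4][C@H:2]3[C:10](=O)[O:6][C@@H:3]2[C:7](C(F)(F)F)=[CH:1]3)cc1>>O=[C:10]=[O:6].O=[N+]([O-])c1ccc(-[c:5]2[cH:3][c:7](C(F)(F)F)[cH:1][cH:2][cH:4]2)cc1`: C2-C10 and C3-O6 break, and no bond joins two atoms that were unconnected in the reactant. As drawn, from left to right, this step is a retro-Diels-Alder loss of carbon dioxide from the bicyclic adduct of a 2-pyrone and an alkyne. The reactant is a single molecule with two bridgehead carbons, C2 and C3, each carrying one hydrogen. Three bridges link them. One is the lactone bridge: C2 is bonded to the carbonyl carbon C10, C10 to the ring oxygen O6, and O6 to C3. The second bridge is the double bond between C4 and C5: C4 carries a hydrogen and is bonded to C2, while C5 is bonded to C3 and carries the para-nitrophenyl group. The third bridge is the double bond between C1 and C7: C1 carries a hydrogen and is bonded to C2, while C7 is bonded to C3 and carries the trifluoromethyl group. The six carbons C1, C2, C3, C4, C5 and C7 make a six-membered ring with two double bonds, and the lactone bridge spans it from C2 to C3. Both substituents therefore stand on the neighbours of C3, and the C3-O6 bond ends at that bridgehead. The C2-C10 bond ends at the other bridgehead, whose ring neighbours C1 and C4 each carry a hydrogen. With C2-C10 and C3-O6 broken, C10 and O6 stand apart as carbon dioxide, where O6-C10 rises to a double bond beside the carbonyl oxygen that C10 already has. In the ring, C2-C1, C2-C4, C7-C3 and C3-C5 gain double-bond character, and the drawn double bonds C1-C7 and C4-C5 become bonds of a new benzene ring. That ring carries the para-nitrophenyl group on C5, the trifluoromethyl group on C7, and a hydrogen on each of C1, C2, C3 and C4, with C3 between the two substituents. B3LYP-D3(BJ)/def2-SVP for energies, geometries and harmonic frequencies alike, an ideal gas at 298.15 K and 1 atm; in this class one molecule passes through the saddle point, and barriers count from the reactant at its lowest located minimum. The Gibbs free energy of activation is the electronic barrier plus the changes in zero-point energy and thermal enthalpy, plus the entropy term, which is minus the temperature times the change in entropy. The barrier goes from 16.7 kcal/mol in electronic energy to 14.3 kcal/mol in free energy: by -2.4 kcal/mol. One molecule keeps its translation and nearly all its rotation: the entropy term alone comes to -0.7 kcal/mol. 163 reactions of the class are counted: their median correction is -1.9 kcal/mol, and four of five run from -2.2 kcal/mol to -1.5 kcal/mol; here it lies under that range. What to try on a further reaction of the class: take off 1.9 kcal/mol, allow a margin of 0.4 kcal/mol; at least four cases in five stayed inside that. What the median correction gives here, 14.8 kcal/mol, misses the computed 14.3 kcal/mol by 0.5 kcal/mol: outside the margin.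

How often such an estimate holds was counted on some computed cases of the class; for further cases it may hold less often.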